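Seeing `CC[C:4](=[O:5])[CH2:9][B:6]1OCCCO1>>CC[C:4]([O:5][B:6]1OCCCO1)=[CH2:9]`, the forecaster thought that a boron-oxygen bond should be considerably stronger than a boron-carbon bond. As drawn, from left to right, this step is a 1,3-shift of boron from carbon to oxygen in an alpha-boryl ketone.

What should the driving force be? The forecaster reasoned that the carbonyl group would be traded for a carbon-carbon double bond plus an oxygen-boron linkage. It concluded that the product should lie well below the reactant.

How would boron make the move? The forecaster pictured a single intramolecular event. It pictured a cyclic arrangement in which B6, O5, C4 and C9 would all be bonded at once. Boron would be tetracoordinate for a brief moment in that arrangement.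

What should such a passage cost? The forecaster argued that the two ring oxygens on B6 would donate lone pairs into the empty orbital of boron. That donation should blunt the Lewis acidity of boron. It should also weaken the attraction between B6 and O5 in the early stages. The forecaster reasoned that the barrier should therefore stand above that of a dialkylboron group. The cyclic arrangement was expected to add to the cost.

What should the saddle point look like? The B6-C9 bond should be stretched beyond its normal single-bond length. The B6-O5 bond should be partly formed and still long. The forecaster judged that a stretched breaking bond, a long forming bond and a downhill step belong together. It concluded that the transition state should be central.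

Now to the calculation, and to the energies. Unless something else is named, an energy here is an electronic energy at ωB97M-V/def2-TZVP on geometries from B3LYP-D3(BJ)/def2-SVP in the gas phase and a barrier is counted from the minimum at the reactant end of the path. The two ends of the path come first: between `CCC(=O)CB1OCCCO1` and `C=C(CC)OB1OCCCO1` the calculation places a reaction energy of -10.1 kcal/mol in electronic energy between the minima at the two ends of the path at ωB97M-V/def2-TZVP//B3LYP-D3(BJ)/def2-SVP in the gas phase.

Next comes the surrounding medium, and what it does to the climb. The barrier, counted from the reactant at its lowest located minimum, moves by 0.0 kcal/mol on the way from the gas phase into the SMD (solvation model based on density) continuum model of acetonitrile, at B3LYP-D3(BJ)/def2-SVP, in electronic energy: the two values count as about the same. The barrier, counted from the reactant at its lowest located minimum, moves by 0.2 kcal/mol on the way from the gas phase into the SMD (solvation model based on density) continuum model of toluene, at B3LYP-D3(BJ)/def2-SVP, in electronic energy: the two values count as about the same.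

How high is the climb itself? On the geometries optimised at B3LYP-D3(BJ)/def2-SVP, the saddle point's and those of the minima on both sides, the barrier in electronic energy above the minimum at the reactant end of the path in the gas phase comes to 26.5 kcal/mol at B3LYP-D3(BJ)/def2-SVP, 27.2 kcal/mol at B3LYP/6-31G(d), 28.2 kcal/mol at B3LYP-D3(BJ)/def2-TZVP, 27.0 kcal/mol at ωB97X-D/def2-TZVP and 25.0 kcal/mol at ωB97M-V/def2-TZVP. The blind forecast of 21.0 kcal/mol for the barrier in electronic energy above the minimum at the reactant end of the path at ωB97M-V/def2-TZVP//B3LYP-D3(BJ)/def2-SVP in the gas phase was 4.0 kcal/mol too low.

The geometry is the next question, with the bond to carbon as the place to begin. The optimised reactant has a B6-C9 distance of 1.58 Å at the reactant end of the path. The saddle point has a B6-C9 distance of 1.82 Å at the transition state, and the forecast of 1.92 Å for B6-C9 was 0.10 Å too long, which counts as a hit.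

On the oxygen side of boron, the saddle point has a B6-O5 distance of 1.58 Å. The forecast of 1.85 Å for B6-O5 was 0.27 Å too long. Then comes a B6-O5 distance of 1.37 Å at the product end of the path.

What do the atoms of the cycle carry? By bond order is meant the Wiberg bond order in the IAO basis, by charge the IAO charge, at B3LYP-D3(BJ)/def2-SVP. The carbonyl oxygen starts with a charge of -0.41 e on O5 at the reactant end of the path and comes to a charge of -0.33 e on O5 at the transition state. Boron starts with a charge of 0.49 e on B6 at the reactant end of the path and comes to a charge of 0.53 e on B6 at the transition state.

How far have the bonds come at the saddle point? The computed structure carries B6-O5 with a bond order of 0.65 and B6-C9 with a bond order of 0.60. Within the carbon and oxygen framework stand C9-C4 with a bond order of 1.22 and C4-O5 with a bond order of 1.43. B6-O5 stands at 60% of its change in bond order. B6-C9 stands at 37% of its change in bond order. B6-O5 is further along than B6-C9 at the transition state. The two forming and breaking bonds have made 48% of their change in bond order on average at the transition state. The blind forecast that the transition state would be central holds: the saddle point is central.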